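`[CH:9]#[N+:1][CH2-:8].C/[CH:5]=[CH:6]/C>>C[C@@H:5]1[CH:9]=[N:1][CH2:8][C@H:6]1C`

`[CH:9]#[N+:1][CH2-:8].C/[CH:6]=[CH:5]/Sc1ccccc1>>C[C@H:6]1[CH2:8][N:1]=[CH:9][C@@H:5]1Sc1ccccc1`

As drawn, from left to right, either reaction is a 1,3-dipolar cycloaddition of a nitrile ylide to an alkene.

The single change between the two structures stands on C5 of the alkene: the methyl member has a methyl group there, and the phenylthio member has a phenylthio group, a sulfur atom bonded to C5 and to a phenyl ring. The nitrile ylide is the same in both members. It is a chain of three atoms: C9, a carbon bearing one hydrogen and joined to N1 by a triple bond; N1, with the positive formal charge; and C8, a methylene end with the negative formal charge. The alkene has its double bond between C5 and C6, and C6 carries a methyl group in both members. Two bonds form, C9-C5 and C8-C6, and C5-C6 drops to a single bond. The changed group sits on an atom that gains a bond. Each product is a neutral five-membered ring of C5, C9, N1, C8 and C6, with a carbon-nitrogen double bond between C9 and N1. The ring carries a methyl group on C6, and on C5 the methyl group of the methyl member or the phenylthio group of the phenylthio member.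

No lower barrier is named where the two lie within 1.0 kcal/mol; no structure is optimised anew for either level: the geometries are those of B3LYP-D3(BJ)/def2-SVP; every barrier below is an electronic energy in the gas phase; the two barriers have the same kind of zero: the separated molecules.

The methyl member's barrier stands at 10.8 kcal/mol and the phenylthio member's at 8.1 kcal/mol at M06-2X/def2-TZVP: the phenylthio member has the lower barrier, by 2.7 kcal/mol.

At ωB97M-V/def2-TZVP the barrier is 10.5 kcal/mol for the methyl member and 7.6 kcal/mol for the phenylthio member: the two lie 2.9 kcal/mol apart, and the phenylthio member has the lower barrier.

Going from M06-2X/def2-TZVP to ωB97M-V/def2-TZVP, the barrier of the methyl member moves by -0.3 kcal/mol, that of the phenylthio member by -0.5 kcal/mol: the gap (the phenylthio member's barrier less the methyl member's) goes from -2.7 kcal/mol to -2.9 kcal/mol and so moves by 0.2 kcal/mol.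

With 72 pairs of 93 reactions of this class counted, 0.3 kcal/mol is the median size of a barrier's move and 0.2 kcal/mol that of a gap's; eight of ten gaps move by 0.4 kcal/mol or less; among the 62 pairs with a called gap at M06-2X/def2-TZVP the order is the same at ωB97M-V/def2-TZVP for 59, the other way round for none and too close to call for 3; the count takes in this pair too.

As for a further pair of this class, the gap at M06-2X/def2-TZVP stands for the gap at ωB97M-V/def2-TZVP, give or take 0.4 kcal/mol in eight cases of ten; a barrier by itself moves by 0.3 kcal/mol in the median, more than a gap (0.2 kcal/mol) but less than twice as far; the 0.4 kcal/mol comes from the spread of the gaps' moves and says nothing of the error of either level.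

With 0.2 kcal/mol, the move of this pair's gap lies within the allowance of 0.4 kcal/mol; the phenylthio member has the lower barrier at M06-2X/def2-TZVP and at ωB97M-V/def2-TZVP alike: the order holds.

How often such an estimate holds was counted on some computed cases of the class; for further cases it may hold less often.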